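Which bonds have to be made and broken in `CC(C)(C)[C-:4]([CH:6]=[CH2:5])[N+:9]#[C:1]C>>CC(C)(C)[C:4]1=[CH:6][CH2:5][C:1](C)=[N:9]1`, and what do I allow for on its barrier?

One bond has to be made, C1-C5, and none is broken outright. Three others change their order between the drawings: C4-C6 rises to a double bond, C6-C5 drops to a single bond, and C1-N9 drops from a triple to a double bond. The step drawn here, read from left to right, is a 1,5-electrocyclisation of a C-vinyl nitrile ylide.

Take the reactant along its chain. C5 is the methylene end of the vinyl group and carries two hydrogens; a double bond joins it to C6, which carries one hydrogen. C6 is joined to C4, the carbon with the formal negative charge. The three neighbours of C4 are C6, N9 and the quaternary carbon of a tert-butyl group. N9 carries the formal positive charge, and a triple bond joins it to C1, whose one substituent is a methyl group. The reactant is an open chain with no ring, and its two formal charges stand on the neighbouring atoms C4 and N9, so the molecule as a whole is neutral. Between C5 and C1 the chain holds C6, C4 and N9, and the new bond joins these two ends. C4-N9 is drawn as a single line on both sides of the arrow.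

What is new in the product is a five-membered ring closed by C1-C5, uncharged at every atom, with C4 bearing the tert-butyl group at its ring double bond and C1 bearing the methyl group at a carbon-nitrogen double bond.

The geometries come from B3LYP-D3(BJ)/def2-SVP; the barriers, electronic energies in the gas phase, count from the reactant at its lowest located minimum. Between M06-2X/def2-TZVP and ωB97M-V/def2-TZVP this step's barrier moves by -2.7 kcal/mol: from 12.3 kcal/mol to 9.6 kcal/mol. The 39 steps of its class computed alike show -2.8 kcal/mol in the median for that change, eight of ten between -3.2 kcal/mol and -2.6 kcal/mol: this step lies inside that span. For a next step of this class computed alike: add the class's median to the barrier at M06-2X/def2-TZVP and allow for 0.4 kcal/mol: in eight of ten or more of these steps the sum lay that near the barrier at ωB97M-V/def2-TZVP. For this step the sum is 9.5 kcal/mol and the barrier at ωB97M-V/def2-TZVP 9.6 kcal/mol: 0.1 kcal/mol apart, within the allowance; taken as it is, the barrier at M06-2X/def2-TZVP misses that at ωB97M-V/def2-TZVP by 2.7 kcal/mol; this step is one of the 39 steps counted.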